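What changes in the step `N/[CH:9]=[C:6](/N)N[C:1](O)=[O:4]>>N[C@H:9]1[O:4][C@@:1]2(O)N[C@:6]21N`, and where does its barrier stand among steps of its kind? The bonds that change in this step: a carbon-carbon bond forms, a carbon-oxygen bond forms, a carbon-carbon double bond becomes a single bond and a carbon-oxygen double bond becomes a single bond; the members of its class, steps that start from one molecule, drawn from a public data set and recomputed here, share this pattern. The sorting looks at the changing bonds and at which of them share an atom, at nothing beyond in the molecule; the members hold up to 9 non-hydrogen atoms. An amino group and one hydrogen sit on C9, and a further amino group sits on C6, the other end of the carbon-carbon double bond. C6 also bears a nitrogen that carries one hydrogen, and this nitrogen links C6 to C1. C1 is the carbon of a carbamic acid group, with a hydroxyl group and the doubly bonded O4. The reactant is an open chain with two double bonds, and one nitrogen stands between them. Two bonds form in this one molecule: C1-C6 joins the acid carbon to the alkene carbon across that nitrogen, and C9-O4 joins the carbonyl oxygen to the other alkene carbon. C6-C9 drops to a single bond, and C1-O4 drops to a single bond. The product is a fused bicycle: a four-membered ring of C9, O4, C1 and C6 shares the new C1-C6 bond with a three-membered ring closed by the nitrogen. C9 now bears its hydrogen, its amino group and O4; C1 bears its hydroxyl group, O4 and the ring nitrogen; C6 bears its amino group, the ring nitrogen and both ring carbons. Counted from the minimum at the reactant end of the path: electronic energies, gas phase, geometries from B3LYP-D3(BJ)/def2-SVP throughout. This step's barrier is 76.1 kcal/mol at B3LYP-D3(BJ)/def2-SVP and 71.6 kcal/mol at ωB97M-V/def2-TZVP: it moves by -4.5 kcal/mol. Over 118 steps of the class, computed alike, that change has a median of -2.7 kcal/mol; its middle eight tenths run from -4.7 kcal/mol to -1.2 kcal/mol: this step lies inside that span. The barrier at ωB97M-V/def2-TZVP of a next step computed alike is estimated by its barrier at B3LYP-D3(BJ)/def2-SVP with the class's median added, give or take 2.0 kcal/mol: of the steps counted, eight of ten or more bear that out. Left as it stands, this step's 76.1 kcal/mol at B3LYP-D3(BJ)/def2-SVP lies 4.5 kcal/mol from its barrier at ωB97M-V/def2-TZVP; the sum with the median, 73.4 kcal/mol, is 1.8 kcal/mol off, within the allowance. The 118 steps counted include this step.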